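`CC[CH:2]=[C:4]=O.CC(C)[CH:8]=[C:6]=O`

An ethyl group sits on the reacting carbon C2 and an isopropyl group on the reacting carbon C8 in `CC[CH:2]=[C:4]=O.CC(C)[CH:8]=[C:6]=O>>CC[C@H:2]1[C:4](=O)[C@H:8](C(C)C)[C:6]1=O`. As drawn, from left to right, this step is a [2+2] cycloaddition of two ketenes to a cyclobutane-1,3-dione. In `CC[CH:2]=[C:4]=O`, C2 bears one hydrogen beside the ethyl group and is doubly bonded to C4, the central ketene carbon, which is in turn doubly bonded to oxygen. In `CC(C)[CH:8]=[C:6]=O`, C8 bears one hydrogen beside the isopropyl group, and its double bond runs to C6, the central carbon of that ketene, which carries its own oxygen. C2-C6 forms between the substituted end of the ethyl ketene and the central carbon of the isopropyl ketene. C4-C8 forms between the central carbon of the ethyl ketene and the substituted end of the isopropyl ketene. C2-C4 drops to a single bond, and C8-C6 drops to a single bond. The new four-membered ring runs C2, C4, C8, C6: C4 and C6 now stand opposite each other as ring carbonyl carbons, while C2 and C8 are stereocentres, each bearing one hydrogen and its alkyl group. Geometries from B3LYP-D3(BJ)/def2-SVP; on them electronic energies in the gas phase, barriers from the separated molecules. 19.1 kcal/mol at M06-2X/def2-TZVP, 17.8 kcal/mol at ωB97M-V/def2-TZVP: this step's barrier moves by -1.3 kcal/mol between the two. In its class the 51 steps computed alike have a median move of -0.4 kcal/mol; between -1.4 kcal/mol and +0.1 kcal/mol fall eight of ten moves: this step lies inside that span. The class's median move, -0.4 kcal/mol, is slight, and the allowance is what counts; the barrier at ωB97M-V/def2-TZVP of a next step computed alike is estimated by its barrier at M06-2X/def2-TZVP with the class's median added, give or take 1.0 kcal/mol: it held in eight of ten or more of these steps. Left as they are, this step's two barriers are 1.3 kcal/mol apart; the sum with the median is 18.7 kcal/mol, 0.9 kcal/mol the distance left: within the allowance. This step is not among the 51 steps counted.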